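The forecaster thought at once of a fragmentation running through a six-membered ring of reacting atoms. The starting material is `[CH3:7][C@@:4]1([CH2:1][C:3]#[N:5])CN1`, an aziridine whose ring carbon C4 carries both a methyl group, C7 with its hydrogen H7, and a methylene, C1, that leads on to the cyano group made of C3 and N5. The products are `[CH2:7]=[C:4]1CN1` and `[CH2:1]=[C:3]=[NH:5]`. Read off the drawings, the job is this: C7-H7 breaks, N5-H7 forms, C4-C1 breaks. The ring of reacting atoms runs through H7, C7, C4, C1, C3 and N5.

The forecaster reasoned that the hydrogen would have to come off an ordinary methyl group, where it expected a strong bond and no help for the carbon left behind. It thought the nitrogen of the cyano group would be a poor place to receive a hydrogen, and it expected the cumulated fragment to cost energy against the cyano group it replaces. The forecaster judged that a double bond hanging off a three-membered ring should also be costly. The forecaster concluded that the reaction should run against the energy gradient, and that the saddle point should therefore lie toward the product side. It expected the carbon-carbon bond to be stretched beyond a normal single bond there, and it expected the hydrogen to have moved away from its carbon toward the middle of its journey. With nothing in the molecule to assist the transfer, the forecaster guessed a barrier of the kind it thought usual for an unassisted fragmentation of this type.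

Now to what the calculation gives, geometry to begin with. In the starting molecule it finds C7-H7 at 1.10 Å at the reactant end of the path and C4-C1 at 1.53 Å. The saddle point shows lengths of 1.23 Å for N5-H7 and 1.49 Å for C7-H7 and 2.41 Å for C4-C1 at the transition state. For scale on the new bond, the calculation places N5-H7 at 1.03 Å at the product end of the path.

How much bonding is left at that point? A word on conventions: the bond orders are of Wiberg's kind, in the IAO basis and the charges are IAO charges, at B3LYP-D3(BJ)/def2-SVP. The calculation finds a C7-H7 bond order of 0.35 at the transition state, a C4-C1 bond order of 0.28 and an N5-H7 bond order of 0.51. Across these bonds, the three forming and breaking bonds have made 65% of their change in bond order on average. The calculation also gives a synchronicity of 0.95 at the transition state, and the path has a single stage.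

The motion over the top can be asked about as well. The saddle point has a single imaginary frequency of 1049i cm-1. Within that motion, C7-H7 makes up 57% of the stretching of the three forming and breaking bonds in the imaginary mode, and N5-H7 makes up 41% of the stretching of the three forming and breaking bonds in the imaginary mode. For the carbon skeleton, C4-C1 makes up 2% of the stretching of the three forming and breaking bonds in the imaginary mode.

The charges tell where the electrons sit while the hydrogen is in flight. The calculation gives H7 with a charge of 0.14 e at the reactant end of the path and H7 with a charge of 0.23 e at the transition state. The methylene carbon is found as C1 with a charge of -0.27 e at the reactant end of the path and C1 with a charge of -0.40 e at the transition state.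

That leaves the energies. For these, energies are given in electronic energy at M06-2X/def2-TZVP//B3LYP-D3(BJ)/def2-SVP in the gas phase, unless something else is named, and a barrier is counted from the minimum at the reactant end of the path. The calculation gives a barrier of 81.0 kcal/mol in electronic energy above the minimum at the reactant end of the path at M06-2X/def2-TZVP//B3LYP-D3(BJ)/def2-SVP in the gas phase. For the whole step it gives a reaction energy of 55.4 kcal/mol in electronic energy between the minima at the two ends of the path at M06-2X/def2-TZVP//B3LYP-D3(BJ)/def2-SVP in the gas phase.

The guesses can now be taken one at a time. On where the saddle point lies: the blind forecast that the transition state would be late holds: this is a late transition state. On the bond to the migrating hydrogen: the blind forecast of 1.40 Å for C7-H7 at the transition state came out 0.09 Å too short, which counts as a hit. On the carbon-carbon bond: the forecast of 2.20 Å for C4-C1 came out 0.21 Å too short. On the height of the climb: the blind forecast of 49.0 kcal/mol for the barrier in electronic energy above the minimum at the reactant end of the path at M06-2X/def2-TZVP//B3LYP-D3(BJ)/def2-SVP in the gas phase came out 32.0 kcal/mol too low.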